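Question: which bonds change in `COC[C:10](=[O:1])[CH:8]=[C:6]=[O:4].C1C[C:5](=[O:3])C1>>COC[C:10]1=[CH:8][C:6](=[O:4])[O:3][C:5]2(CCC2)[O:1]1`, and how does this step stand within its class? The step drawn here, read from left to right, is a [4+2] cycloaddition of an alpha-oxoketene with a carbonyl compound to a 1,3-dioxin-4-one. Two bonds have to be made, O1-C5 and C6-O3, and no bond has to be broken outright. Three double bonds drop to single bonds: C10-O1 drops to a single bond, C8-C6 drops to a single bond, and C5-O3 drops to a single bond. C10-C8 rises to a double bond.

The left side holds two molecules. One is an open chain. Its ketone carbon C10 bears O1 and a methoxymethyl group and is joined to C8, which carries one hydrogen. C8 is doubly bonded to the ketene carbon C6, and C6 is doubly bonded to O4. The other molecule is cyclobutanone, a ketone with a four-membered ring. Its carbonyl carbon is C5 and its carbonyl oxygen is O3.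

The right side holds one molecule, a spiro compound in which a six-membered ring and a four-membered ring share a single carbon atom. That shared carbon is C5, which now bears the two oxygens O1 and O3 and two ring methylene groups. C6 is now the carbonyl carbon of a cyclic ester, with O4 outside the ring and O3 in it. C10 is an alkene carbon that bears O1 and the methoxymethyl group.

One set of geometries, optimised at B3LYP-D3(BJ)/def2-SVP, serves both levels; reaction energies are differences between the separate, relaxed molecules of the two sides; all energies are electronic energies in the gas phase. This step's reaction energy is -20.5 kcal/mol at B3LYP/def2-SVP and -26.6 kcal/mol at B3LYP-D3(BJ)/def2-SVP; the shift is -6.1 kcal/mol. For this class (473 counted steps), the shift has its median at -6.1 kcal/mol; -7.6 kcal/mol to -4.3 kcal/mol holds eight of ten; this step is among those counted and lies inside that span. On a further step of the class, the reaction energy at B3LYP-D3(BJ)/def2-SVP is estimated as the one at B3LYP/def2-SVP less 6.1 kcal/mol, allowing 1.8 kcal/mol (how far the span above reaches from its median); that margin is on the change of level alone. Worked on this step, -20.5 kcal/mol less 6.1 kcal/mol makes -26.6 kcal/mol: the value at B3LYP-D3(BJ)/def2-SVP, to the tenth.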